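Notes to self, cycloaddition of `Br[c:8]1[cH:6][cH:1]o[cH:4]1` with `[O:5]=[CH:2]c1cccs1`. The ring in which the bonds change runs C4, C8, C6, C1, O5, C2 and back to C4: six reacting atoms at the saddle point, endo. Labelled reaction for reference: `Br[c:8]1[cH:6][cH:1]o[cH:4]1.c1csc([CH:2]=[O:5])c1>>Br[C:8]1=[CH:6][C@@H:1]2O[C@H:4]1[C@H:2](c1cccs1)[O:5]2`.

Reading the drawn structures. The bromofuran `Br[c:8]1[cH:6][cH:1]o[cH:4]1` brings the four carbons C4, C8, C6 and C1, with bromine on C8. The aldehyde `c1csc([CH:2]=[O:5])c1` brings its carbonyl pair C2 and O5, and C2 carries the thienyl ring. Two bonds form: C4-C2 is a new bond, and C1-O5 is a new bond. C2-O5 drops to a single bond. In the product `Br[C:8]1=[CH:6][C@@H:1]2O[C@H:4]1[C@H:2](c1cccs1)[O:5]2` the double bond lies between C8 and C6, and the furan oxygen bridges C1 and C4.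

The saddle point and the minima on both sides were optimised at B3LYP-D3(BJ)/def2-SVP in the gas phase; every other level here is a single point on those structures.

Questions to keep open. How high is the climb at the geometry's own level? What does each of the other levels make of this saddle point? Where does the product lie against the two starting molecules?

Convention before any energy: what follows is electronic energy at B3LYP-D3(BJ)/def2-SVP in the gas phase wherever nothing else is named, with each barrier counted from the separated molecules. For the climb I get a 24.1 kcal/mol barrier in electronic energy above the separated molecules at B3LYP-D3(BJ)/def2-SVP in the gas phase. The product side comes with a 7.8 kcal/mol reaction energy in electronic energy between the separate, relaxed molecules of the two sides at B3LYP-D3(BJ)/def2-SVP in the gas phase.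

Now the other levels, by name. The next one yields a 33.6 kcal/mol barrier in electronic energy above the separated molecules at B3LYP/6-31G(d)//B3LYP-D3(BJ)/def2-SVP in the gas phase. Against the geometry's own level, going from B3LYP-D3(BJ)/def2-SVP to B3LYP/6-31G(d)//B3LYP-D3(BJ)/def2-SVP, in electronic energy in the gas phase, raises the barrier, counted from the separated molecules, by 9.4 kcal/mol. Its product side shows a 16.1 kcal/mol reaction energy in electronic energy between the separate, relaxed molecules of the two sides at B3LYP/6-31G(d)//B3LYP-D3(BJ)/def2-SVP in the gas phase.

Then comes a 23.8 kcal/mol barrier in electronic energy above the separated molecules at B3LYP-D3(BJ)/6-31G(d)//B3LYP-D3(BJ)/def2-SVP in the gas phase. As for the shift, going from B3LYP-D3(BJ)/def2-SVP to B3LYP-D3(BJ)/6-31G(d)//B3LYP-D3(BJ)/def2-SVP, in electronic energy in the gas phase, moves the barrier, counted from the separated molecules, by 0.4 kcal/mol, which counts as about the same. The computed product side has a 6.3 kcal/mol reaction energy in electronic energy between the separate, relaxed molecules of the two sides at B3LYP-D3(BJ)/6-31G(d)//B3LYP-D3(BJ)/def2-SVP in the gas phase.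

The remaining level returns a 22.9 kcal/mol barrier in electronic energy above the separated molecules at PBE0-D3(BJ)/def2-TZVP//B3LYP-D3(BJ)/def2-SVP in the gas phase. For the product side it has a 2.8 kcal/mol reaction energy in electronic energy between the separate, relaxed molecules of the two sides at PBE0-D3(BJ)/def2-TZVP//B3LYP-D3(BJ)/def2-SVP in the gas phase. As for its shift, going from B3LYP-D3(BJ)/def2-SVP to PBE0-D3(BJ)/def2-TZVP//B3LYP-D3(BJ)/def2-SVP, in electronic energy in the gas phase, lowers the barrier, counted from the separated molecules, by 1.3 kcal/mol.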